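What could the forecaster see, and what not? It had the two drawn structures, the list of bonds that change, and the method to be used. It had none of the calculated lengths, bond orders or energies.

The reaction is `[H]/N=[C:6](\N)[N:9](N)N[C:7](C)=[CH2:4]>>[H]/N=[C:6](\N)[CH2:4][C:7]1(C)N[N:9]1N`. In the reactant, C6 carries an imino group and an amino group and is bonded to N9. N9 bears an amino group of its own and a second nitrogen, and that nitrogen is bonded to C7. C7 carries a methyl group and a double bond to the methylene C4. In the product, C6 sits on C4, and N9, its neighbouring nitrogen and C7 make a three-membered ring. Between the two drawings C6-C4 forms, N9-C7 forms and N9-C6 breaks. The four reacting atoms C6, N9, C7 and C4 form a ring of four at the transition state.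

How would one reason from that alone? The forecaster reasoned that C4 would reach for C6 as the electron-rich end of the double bond. It thought that N9 would then turn its lone pair on C7. Against this, the forecaster judged that the small ring of the product would be costly to make, and that C7 would have to give up its planar shape. It also thought that parting a nitrogen from the carbon C6 would be expensive. The forecaster concluded that the barrier should be high. Since breaking and ring closure were pictured as advancing side by side, it expected a central transition state. The forecaster expected N9-C6 to be clearly stretched but not gone there. It expected N9-C7 to stand at a somewhat greater distance, since it thought the small ring would close last.

What has to be known before any number is read? Whose numbers they are.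

The energies are electronic energies at B3LYP-D3/TZVP in the gas phase, each side as the set optimised it: the energies and the saddle point come from the RGD1 data set, which assigned the saddle point to this reaction with a trained classifier and reports no path followed from it at a DFT level. Ours are the bond orders (Wiberg, IAO basis) and the IAO charges, at B3LYP-D3(BJ)/def2-SVP on the set's geometries.

Where do the three bonds stand at the saddle point? The calculation gives lengths of 1.96 Å for C6-C4 and 1.65 Å for N9-C7 and 1.59 Å for N9-C6 at the transition state. On the two bonds to N9: N9-C6 at the transition state, 1.59 Å, is shorter than N9-C7, 1.65 Å. How much bonding goes with these distances? The calculation gives a bond order of 0.50 for C6-C4 at the transition state, a bond order of 0.60 for N9-C7 and a bond order of 0.73 for N9-C6. The former double bond shows a bond order of 1.16 for C7-C4.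

How far has each bond changed? For the two forming bonds, C6-C4 stands at 51% of its change in bond order, and N9-C7 stands at 64% of its change in bond order. With N9-C7 ahead, the guess that the small ring would close last does not hold. For the breaking bond, N9-C6 stands at 31% of its change in bond order. Ring closure thus runs ahead of the breaking, not side by side with it as the forecaster had pictured. On the average of these shares: the three forming and breaking bonds have made 49% of their change in bond order on average.

Where does the charge sit on the ring of four? The calculation gives 0.33 e on C6 and -0.45 e on C4. On the other two atoms it gives 0.04 e on N9 and 0.25 e on C7.

How high is the saddle point? The calculation gives a barrier above the reactant that comes to 80.1 kcal/mol. What separates the two sides? The calculation gives a reaction energy of 15.0 kcal/mol. For the way back it gives a 65.2 kcal/mol reverse barrier above the product.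

Now the verdicts, item by item. On the position of the transition state: the blind forecast that the transition state would be central holds: the transition state is central. On the ring-closing bond: the blind forecast of 2.15 Å for N9-C7 at the transition state was 0.50 Å too long. On the breaking bond: the forecast of 2.05 Å for N9-C6 was 0.46 Å too long. On the barrier: the blind forecast of 45.0 kcal/mol for the barrier was 35.1 kcal/mol too low.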